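Three bonds have to be made or broken in `CC(=O)[N:8](O)[CH2:9][CH3:2]>>[H]/[C-:9]=[N+:8](\O)C(C)=O.[CH4:2]`: C2-H9, C9-H9 and C9-C2. Sorted by what happens to the bonds, this step stands with steps that start from one molecule, from two public data sets, recomputed at one level, in which likewise a carbon-hydrogen bond forms, a carbon-carbon bond breaks, a carbon-hydrogen bond breaks and a carbon-nitrogen single bond becomes a double bond. Of a structure only the changing bonds, and which of them have an atom in common, decide on membership; 10 non-hydrogen atoms is the largest member's size.

What is the starting molecule, and what sits at its reacting atoms? The reactant `[CH3:2][CH2:9][N:8](O)C(C)=O` is an amide whose nitrogen, N8, bears three groups: an acetyl group, a hydroxyl group and an ethyl group. N8 has three single bonds and no formal charge. The ethyl group is joined to N8 through C9. That carbon holds two hydrogens, H9 among them, and the methyl carbon C2, which carries three hydrogens of its own.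

What happens at C9? Two of its bonds break in the same step: C9-H9 and C9-C2.

Where does H9 end up? The C2-H9 bond forms, and H9 becomes the fourth hydrogen on C2. This gives methane, `C`, so one molecule yields two.

Which atoms make up the ring at the saddle point? C2, H9 and C9 form the ring there, and N8 lies outside it.

What is new in the other product, `[H]/[C-:9]=[N+:8](\O)C(C)=O`? The C9-N8 bond rises to a double bond. C9 now bears a single hydrogen and a formal negative charge, and N8 bears a formal positive charge.

Both barriers count from the minimum at the reactant end of the path, at B3LYP-D3(BJ)/def2-SVP, with geometries and harmonic frequencies of that level, as an ideal gas at 298.15 K and 1 atm; in this class one molecule passes through the saddle point. From electronic to Gibbs free energy a barrier adds three changes: zero-point energy, thermal enthalpy, and entropy times minus the temperature. The electronic barrier of this step, 83.8 kcal/mol, becomes 77.5 kcal/mol in free energy: the correction amounts to -6.3 kcal/mol. The entropy term alone comes to -1.2 kcal/mol: a single molecule keeps its translation and nearly all its rotation on the way to the saddle point. 89 steps counted for the class: a median correction of -5.5 kcal/mol, four in five between -6.4 kcal/mol and -4.3 kcal/mol; this step's correction lies inside that range. On a further step of the class take 5.5 kcal/mol off the electronic barrier and keep a margin of 1.2 kcal/mol: that held in at least four of five counted steps. Applied here the rule yields 78.3 kcal/mol, the calculation 77.5 kcal/mol; that leaves 0.8 kcal/mol, which is inside the margin.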